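`CC(C)C[c:10]1[n:6][n:5][cH:7][n:11][n:4]1.[CH:9]#[CH:2]>>CC(C)C[C@:10]12[N:6]=[N:5][C@H:7]([N:11]=[N:4]1)[CH:2]=[CH:9]2`
`CC(C)C[c:10]1[n:6][n:5][cH:7][n:11][n:4]1.C[C:2]#[CH:9]>>CC(C)C[C@@:10]12[N:6]=[N:5][C@@H:7]([N:11]=[N:4]1)[C:2](C)=[CH:9]2`
Each of the two reactions drawn here, read from left to right, is a Diels-Alder reaction of an azine with an alkyne.

The single change between the two structures is the group on C2 of the alkyne: a hydrogen atom in the hydrogen member, a methyl group in the methyl member. The hydrogen member starts from ethyne, the methyl member from propyne, and in each C2 is triple-bonded to C9, which bears a hydrogen atom. The azine is one molecule for both members, a tetrazine: a six-membered ring of two carbon and four nitrogen atoms. Its ring runs C10, N6, N5, C7, N11, N4 and back to C10; C10 carries an isobutyl group and C7 a hydrogen atom. In both members two bonds form, C10-C9 and C7-C2, and the drawing shows no bond breaking. C9-C2 drops to a double bond. C10-N4, C10-N6, N11-C7 and N5-C7 each drop to a single bond, while N4-N11 and N6-N5 each rise to a double bond. The methyl group sits directly on a reacting atom, C2, at one end of the new bond C7-C2. Each product is bicyclic: C10 and C7 are bridgeheads linked by three two-atom bridges, N6-N5, N4-N11 and C9-C2, and in the product of the methyl member C2 carries the methyl group.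

No lower barrier is named where the two lie within 1.0 kcal/mol; the two barriers have the same kind of zero: the separated molecules; one set of geometries, from B3LYP-D3(BJ)/def2-SVP, serves both kinds of energy, and the harmonic frequencies come from there too; the barriers are given at B3LYP-D3(BJ)/def2-SVP, in the gas phase, all of them; for the free energies every molecule counts as an ideal gas at 1 atm and 298.15 K; the free energy, unlike the electronic energy, counts that two separate molecules give up free motion to reach one saddle point.

For the hydrogen member the barrier in electronic energy is 13.9 kcal/mol, for the methyl member it is 14.1 kcal/mol: the two lie 0.2 kcal/mol apart, too close to call.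

In free energy one finds a barrier of 26.3 kcal/mol for the hydrogen member and of 27.8 kcal/mol for the methyl member: the two lie 1.5 kcal/mol apart, and the hydrogen member has the lower barrier.

Going from electronic energy to free energy, the barrier of the hydrogen member moves by +12.4 kcal/mol, that of the methyl member by +13.7 kcal/mol; with its sign, as the methyl member's barrier less the hydrogen member's, the gap reads +0.2 kcal/mol and then +1.5 kcal/mol: a move of 1.3 kcal/mol.

With 100 pairs of 84 reactions of this class counted, the same change of the kind of energy moves a barrier by 13.5 kcal/mol in the median and a pair's gap by 1.2 kcal/mol, sizes without sign; eight of ten gaps move by 1.8 kcal/mol or less; taken over the 46 pairs whose gap is called in electronic energy: the same order in free energy in 28, the other order in 1, too close to call in 17; this pair is one of those counted.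

For a further pair of this class, the gap in free energy is usually found within 1.8 kcal/mol of the gap in electronic energy; against a gap's 1.2 kcal/mol, a barrier's own median move is 13.5 kcal/mol: twice as much or more; none of these numbers says how accurate the harmonic treatment is.

The gap of this pair moves by 1.3 kcal/mol, which lies within the 1.8 kcal/mol that covers eight cases of ten; too close to call in electronic energy, the pair's order is called in free energy: the hydrogen member has the lower barrier.

How often such an estimate holds was counted on some computed cases of the class; for further cases it may hold less often.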